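The trifluoromethoxy member: `FC(F)(F)O[C@H:4]1[CH2:9][C:7](c2ccccc2)=[N:6]1>>FC(F)(F)O/[CH:4]=[N:6]/[C:7](c1ccccc1)=[CH2:9]`. The propanoyl member: `CCC(=O)[C@@H:4]1[CH2:9][C:7](c2ccccc2)=[N:6]1>>CCC(=O)/[CH:4]=[N:6]/[C:7](c1ccccc1)=[CH2:9]`.

Taken from left to right as drawn, the one reaction is a four-electron ring opening of a 1-azetine and so is the other.

One change separates the two structures: the group on C4 is trifluoromethoxy in the trifluoromethoxy member and propanoyl in the propanoyl member. Each left-hand side is a four-membered ring with one nitrogen and three carbons in it. Its atoms in sequence: C4, the methylene carbon C9, C7 with its phenyl ring, then N6, bonded back to C4. Each right-hand side is an open chain with no such ring: a terminal methylene carbon C9, then C7 and N6, with C4 at the other end. The bond changes are the same for both members. C9-C4 breaks. C9-C7 rises to a double bond, N6-C4 rises to a double bond, and C7-N6 drops to a single bond.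

The changed group sits directly on C4, an atom whose bonds change, on both sides of both reactions. On the left-hand side, that puts it on the ring's stereocentre; on the right-hand side, on the chain-end carbon of the N6-C4 double bond. In the trifluoromethoxy member, oxygen is the group's atom attached to C4, and it carries the trifluoromethyl group. In the propanoyl member, the attached atom is the carbonyl carbon, which carries the carbonyl oxygen and an ethyl group.

What is compared throughout is the electronic reaction energy in the gas phase; a reaction energy is, for both members, the difference between the reactant and the product, each at its lowest located minimum, left-hand side subtracted from right-hand side; reaction energies are ranked with their signs, the more negative being the lower, and not ranked at 1.0 kcal/mol or less apart; the four numbers rest on the structures optimised at B3LYP-D3(BJ)/def2-SVP.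

The trifluoromethoxy member's reaction energy at M06-2X/def2-TZVP amounts to -3.9 kcal/mol, the propanoyl member's to -0.8 kcal/mol; the difference comes to 3.1 kcal/mol, and the lower value belongs to the trifluoromethoxy member.

At ωB97M-V/def2-TZVP, -1.8 kcal/mol is computed as the reaction energy of the trifluoromethoxy member, 1.1 kcal/mol as that of the propanoyl member; the trifluoromethoxy member's reaction energy is the lower of the two, by 2.9 kcal/mol.

The difference, the propanoyl member's reaction energy less the trifluoromethoxy member's, is itself a reaction energy: that of a formal exchange, the propanoyl member's reaction run forwards and the trifluoromethoxy member's run backwards.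

The step from M06-2X/def2-TZVP to ωB97M-V/def2-TZVP changes the reaction energy of the trifluoromethoxy member by +2.1 kcal/mol and that of the propanoyl member by +1.9 kcal/mol; the difference reads +3.1 kcal/mol at M06-2X/def2-TZVP and +2.9 kcal/mol at ωB97M-V/def2-TZVP and so changes by 0.2 kcal/mol.

Within the class (399 counted pairs from 336 reactions), a reaction energy shifts by 2.1 kcal/mol in the median, a difference by 0.2 kcal/mol (sizes only); eight in ten differences change by 0.6 kcal/mol at most; 296 pairs can be ranked at M06-2X/def2-TZVP, and at ωB97M-V/def2-TZVP the ranking is unchanged in 273, reversed in none and lost, as too close, in 23; that count includes this pair.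

If the pair is a new one of this class, estimate the difference at ωB97M-V/def2-TZVP by the one at M06-2X/def2-TZVP; eight times out of ten the two lie within 0.6 kcal/mol; of the 296 ranked pairs the ranking survives in 273; for a single reaction energy the median shift is 2.1 kcal/mol, two times the difference's 0.2 kcal/mol or more; the accuracy of either level is not what these counts test.

For this pair the rule is off by 0.2 kcal/mol, a miss within the 0.6 kcal/mol that covers eight pairs in ten; and the trifluoromethoxy member keeps the lower reaction energy from M06-2X/def2-TZVP to ωB97M-V/def2-TZVP.

How often such an estimate holds was counted on some computed cases of the class; for further cases it may hold less often.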